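Draw the two reactions side by side and the one difference sits on a single carbon. Both start from diazomethane, `C=[N+]=[N-]`. One alkyne is `[CH:4]#[C:3]c1ccccn1`, with a 2-pyridyl ring on C3. The other is `[CH:4]#[C:3]C(C)C`, with an isopropyl group on that same atom. The other alkyne carbon, C4, has just its hydrogen in both. The 2-pyridyl case as drawn is `[CH2:7]=[N+:9]=[N-:5].c1ccc([C:3]#[CH:4])nc1>>c1ccc([C:3]2=[CH:4][N:5]=[N:9][CH2:7]2)nc1`. Two bonds form. C7-C3 joins the diazo carbon to the alkyne carbon that holds the group, and N5-C4 joins the end nitrogen to the alkyne carbon that holds the hydrogen. The changed group therefore stands directly on an atom that gains a bond. C3, C4, N5, N9 and C7 close a ring of five atoms. C7-N9 drops to a single bond, and C3-C4 is a triple bond in the alkyne and a double bond in the product.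

The forecaster pictured diazomethane as a nucleophilic dipole that would seek a low-lying empty orbital on the alkyne. It reasoned that the 2-pyridyl ring would lower that orbital and would stabilize the negative charge developing at C4. It also reasoned that the forming ring would partly conjugate with the pyridine ring. The isopropyl group was thought to raise the alkyne's orbitals as an inductive donor. The forecaster expected the 2-pyridyl member to have the lower barrier, and it guessed a size for the gap between the two.

Energies are given in electronic energy at ωB97M-V/def2-TZVP//B3LYP-D3(BJ)/def2-SVP in the gas phase and a barrier is counted from the separated molecules, unless something else is named. The blind forecast that the 2-pyridyl member would have the lower barrier holds: the barrier in electronic energy above the separated molecules at ωB97M-V/def2-TZVP//B3LYP-D3(BJ)/def2-SVP in the gas phase for the 2-pyridyl member, 12.9 kcal/mol, is lower than that for the isopropyl member, 18.3 kcal/mol. On the size of the gap, the blind forecast of 4.0 kcal/mol for the gap by which the 2-pyridyl member would lie below the other, both barriers taken in electronic energy above the separated molecules at ωB97M-V/def2-TZVP//B3LYP-D3(BJ)/def2-SVP in the gas phase, came out 1.4 kcal/mol too small, which counts as a hit. In the calculation, the barrier in electronic energy above the separated molecules at ωB97M-V/def2-TZVP//B3LYP-D3(BJ)/def2-SVP in the gas phase of the 2-pyridyl member lies 5.4 kcal/mol below that of the isopropyl member.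

Now to the two transition states. The bond to ask about to begin with is C7-C3, at the carbon holding the changed group. Then comes N5-C4, at the neighbouring carbon. By bond order is meant the Wiberg bond order in the IAO basis, by charge the IAO charge, at B3LYP-D3(BJ)/def2-SVP. The transition state is early in both members. Setting the two structures side by side, the two members are about the same in the share of its change in bond order that C7-C3 has made, the share of its change in bond order that N5-C4 has made, the charge on C7, the charge on N5 and the charge on C3, all at the transition state.

C4 is the atom to look at next. The 2-pyridyl member shows C4 with a charge of -0.25 e at the transition state of the 2-pyridyl member, and the isopropyl member shows C4 with a charge of -0.27 e at the transition state of the isopropyl member.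

At the product end of the step, the reaction energy in electronic energy between the separate, relaxed molecules of the two sides at ωB97M-V/def2-TZVP//B3LYP-D3(BJ)/def2-SVP in the gas phase for the 2-pyridyl member, -60.0 kcal/mol, is lower than that for the isopropyl member, -56.0 kcal/mol. For a second reading of the barriers, the barrier in electronic energy above the separated molecules at B3LYP-D3(BJ)/def2-SVP in the gas phase for the isopropyl member, 14.9 kcal/mol, is higher than that for the 2-pyridyl member, 9.1 kcal/mol.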